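`C[N:6]=[N+:8]=[N-:2].N#CC[C:4]1=[CH:5]CCCC1`

A methyl group sits on N6 of the azide, N2 stands at the far end of the nitrogen chain, and N8 lies between them with the formal positive charge, while N2 has the formal negative one. In the alkene, C4 carries a cyanomethyl group and belongs to a six-membered ring. C5, the other carbon of the double bond, belongs to the same ring and carries one hydrogen.

The reaction as drawn is `C[N:6]=[N+:8]=[N-:2].N#CC[C:4]1=[CH:5]CCCC1>>C[N:6]1[N:8]=[N:2][C@@:4]2(CC#N)CCCC[C@@H:5]12`.

The step drawn here, read from left to right, is a 1,3-dipolar cycloaddition of an azide to an alkene.

Which bonds change? The new bonds N6-C5 and N2-C4 form, and C5-C4 and N6-N8 each drops to a single bond.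

Where do the structures behind the energies come from? The saddle point, with the reacting atoms in a ring of five atoms, and the minima on both sides were optimised at B3LYP-D3(BJ)/def2-SVP in the gas phase. Every other level here is a single point on those geometries.

How high is the barrier, then, and what does each level give for this one saddle point? What follows is electronic energy at B3LYP-D3(BJ)/def2-SVP in the gas phase, with each barrier counted from the separated molecules, wherever nothing else is named. The calculation starts from a barrier of 13.4 kcal/mol at B3LYP-D3(BJ)/def2-SVP in the gas phase, in electronic energy, above the separated molecules. With the basis set exchanged, the step has a barrier of 12.7 kcal/mol at B3LYP-D3(BJ)/6-31G(d)//B3LYP-D3(BJ)/def2-SVP in the gas phase, in electronic energy, above the separated molecules. Three levels with other functionals remain. The first of them assigns a barrier of 18.4 kcal/mol at M06-2X/6-311+G(d,p)//B3LYP-D3(BJ)/def2-SVP in the gas phase, in electronic energy, above the separated molecules. Next stands a barrier of 19.9 kcal/mol at ωB97M-V/def2-TZVP//B3LYP-D3(BJ)/def2-SVP in the gas phase, in electronic energy, above the separated molecules. The third brings a barrier of 19.3 kcal/mol at ωB97X-D/6-311+G(d,p)//B3LYP-D3(BJ)/def2-SVP in the gas phase, in electronic energy, above the separated molecules.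

What energy lies between the two sides of the step? In the same order of levels, the calculation has a -29.1 kcal/mol reaction energy at B3LYP-D3(BJ)/def2-SVP in the gas phase, in electronic energy, between the separate, relaxed molecules of the two sides. The exchanged basis set brings a -30.2 kcal/mol reaction energy at B3LYP-D3(BJ)/6-31G(d)//B3LYP-D3(BJ)/def2-SVP in the gas phase, in electronic energy, between the separate, relaxed molecules of the two sides. Then comes a -33.3 kcal/mol reaction energy at M06-2X/6-311+G(d,p)//B3LYP-D3(BJ)/def2-SVP in the gas phase, in electronic energy, between the separate, relaxed molecules of the two sides. After it stands a -32.8 kcal/mol reaction energy at ωB97M-V/def2-TZVP//B3LYP-D3(BJ)/def2-SVP in the gas phase, in electronic energy, between the separate, relaxed molecules of the two sides. The third of the other functionals yields a -33.4 kcal/mol reaction energy at ωB97X-D/6-311+G(d,p)//B3LYP-D3(BJ)/def2-SVP in the gas phase, in electronic energy, between the separate, relaxed molecules of the two sides.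

How far does each barrier stand from the one at the level of the optimisation? With the basis set exchanged, in electronic energy in the gas phase, the change from B3LYP-D3(BJ)/def2-SVP to B3LYP-D3(BJ)/6-31G(d)//B3LYP-D3(BJ)/def2-SVP moves the barrier, counted from the separated molecules, by 0.7 kcal/mol: the two values count as about the same. Among the other functionals, in electronic energy in the gas phase, the change from B3LYP-D3(BJ)/def2-SVP to M06-2X/6-311+G(d,p)//B3LYP-D3(BJ)/def2-SVP raises the barrier, counted from the separated molecules, by 5.0 kcal/mol. Next, in electronic energy in the gas phase, the change from B3LYP-D3(BJ)/def2-SVP to ωB97M-V/def2-TZVP//B3LYP-D3(BJ)/def2-SVP raises the barrier, counted from the separated molecules, by 6.5 kcal/mol. Finally, in electronic energy in the gas phase, the change from B3LYP-D3(BJ)/def2-SVP to ωB97X-D/6-311+G(d,p)//B3LYP-D3(BJ)/def2-SVP raises the barrier, counted from the separated molecules, by 5.9 kcal/mol.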